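`CCC(=O)[C:9]1=[CH:2][C@H:5](C)[O:7][C:4](=O)[CH2:3]1`

A propanoyl group sits on C9, a methyl group and a hydrogen atom sit on C5, and C4 carries a carbonyl oxygen outside the ring. C2 carries one hydrogen atom, and C3 is a methylene group that links C4 to C9. All of these atoms belong to one molecule, the reactant `CCC(=O)[C:9]1=[CH:2][C@H:5](C)[O:7][C:4](=O)[CH2:3]1`. Its ring has six members, five carbon atoms and one oxygen atom, and it is a cyclic ester. Read around the ring, C9 is double-bonded to C2, C2 is joined to C5, C5 to the ring oxygen O7, O7 to the carbonyl carbon C4, C4 to C3, and C3 back to C9. C5 is a stereogenic centre as drawn.

In this step the ring opens at two places: C3-C4 breaks and C5-O7 breaks. Within the carbon chain that remains, C3-C9 rises to a double bond, C2-C5 rises to a double bond, and C9-C2 drops to a single bond. O7-C4 rises to a double bond, so C4, O7 and the carbonyl oxygen on C4 leave as `O=C=O`.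

The other product is the open-chain diene `[CH2:3]=[C:9](/[CH:2]=[CH:5]\C)C(=O)CC`, whose four diene carbons run C3, C9, C2, C5. The propanoyl group stays on C9, an inner carbon of the diene, with its ketone and ethyl group unchanged. C3 is now a methylene end of the diene. The methyl group stays on C5, the other end, which also keeps its hydrogen atom and is now an alkene carbon. As drawn, C9 and the methyl group stand cis across the double bond between C2 and C5.

As drawn, this reaction is a retro-hetero-Diels-Alder loss of carbon dioxide from a 3,6-dihydro-2-pyranone to a diene; a card of that class is counted over 55 such reactions that we have computed ourselves, each with a path that joins its two ends; all of them are computed here along the path that forms the new stereogenic double bond in the (Z) form, and start from a 3,6-dihydro-2-pyranone with groups at position 6 and on the double bond. Energies are electronic energies at ωB97M-V/def2-TZVP//B3LYP-D3(BJ)/def2-SVP in the gas phase; a barrier counts from the minimum at the reactant end of the path. The card's barriers have a median of 46.4 kcal/mol; eight of ten lie between 42.1 kcal/mol and 50.2 kcal/mol. As an estimate for a member left out, the median of the others has a mean absolute error of 2.9 kcal/mol; for 31% of the members it lies within two kcal/mol. The card's estimate for this reaction, made without it, comes to 46.4 kcal/mol. The calculation gives a barrier of 49.6 kcal/mol. Among the card's barriers this one lies inside the span that holds eight of ten. The estimate came out 3.2 kcal/mol too low, a miss about as large as the card's mean error of 2.9 kcal/mol. At the saddle point, for C3-C4 the card's middle eight tenths run from 1.72 Å to 1.79 Å, the card's estimate is 1.76 Å, the calculated length 1.75 Å; for C5-O7 the card's middle eight tenths run from 2.19 Å to 2.29 Å, the card's estimate is 2.25 Å, the calculated length 2.26 Å. The saddle point is central, judged by how far the bond changes have come.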